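Let us put the reaction on the board: `N(C[C@@H]1CCCN1CC)C(=O)c1c(c(C)cc(Br)[c:5]1[O-:9])OC.C([CH2:1][Br:7])=C>>c1(Br)cc(C)c(c(C(NC[C@H]2N(CCC2)CC)=O)[c:5]1[O:9][CH2:1]C=C)OC.[Br-:7]`. Two bonds concern us: O9-C1 forms and C1-Br7 breaks. What happens here is an SN2 attack on an alkyl halide by an aryloxide.

Now the neighbours of the reacting atoms. In the substrate, O9 carries the negative charge and is bonded to the ring carbon C5. The two ring carbons flanking C5 bear a bromine, which has no label, and the amide group. That bromine stands on the same carbon in the product. Beyond the amide nitrogen, a methylene links the molecule to a saturated five-membered nitrogen ring with an ethyl group on its nitrogen. On the other side of the board, C1 is a methylene carbon bonded to Br7 and to the vinyl group.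

This leaves us with several open questions. How long are the two bonds at the transition state? Which partner gives up electrons? How high is the climb, and where does the step come out?

Take the lengths. The optimised structure has 1.99 Å for O9-C1 and 2.58 Å for C1-Br7 at the saddle. Beside it we set C1-Br7 measuring 1.97 Å at the path's reactant end and O9-C1 measuring 1.46 Å in the path's last minimum.

A word on terms before we go on: charges and Wiberg bond orders were computed with GFN2-xTB. How much bonding do we find between these atoms at the saddle point? The computation gives a bond order of 0.33 for O9-C1 in the transition state and a bond order of 0.40 for C1-Br7. C5-O9 is drawn as a single bond on both sides, so what do we make of it? We find a bond order of 1.29 for C5-O9.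

Next, the electrons. The substrate has given up charge at the saddle point, and the allyl bromide has taken up charge at the saddle point.

Now we can ask about the height.

OrbMol v2 (a neural network potential) gave the geometries and energies.

For the energies, gas-phase free energy (Grimme's treatment of low modes, at 298 K and 1 atm) is meant, measured from the isolated molecules, except where stated. The climb comes out as a barrier of 17.8 kcal/mol. And where does the step come out? Here we have a reaction energy of 4.3 kcal/mol between the isolated, relaxed molecules of the two sides. The path started from one initial conformer. The potential aims to copy ωB97M-V in def2-TZVPD. In a polar solvent, which stabilises the halide ion, such an alkylation as a rule runs downhill; the uphill reaction energy holds for the gas phase.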